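The ring of atoms in which the bonds change is the six-membered ring of the sultine `O=C[C:2]1=[CH:3][CH2:9][O:8][S@:7](=O)[CH2:5]1`; going round it, its members are C2, C3, C9, O8, S7 and C5. The reaction as drawn, with these labels, is `O=C[C:2]1=[CH:3][CH2:9][O:8][S@:7](=O)[CH2:5]1>>O=C[C:2]([CH:3]=[CH2:9])=[CH2:5].O=[S:7]=[O:8]`. The step drawn here, read from left to right, is a retro-hetero-Diels-Alder loss of sulfur dioxide from a sultine to a diene.

Read atom by atom, the reactant has a carbon-carbon double bond inside the ring, between C2 and C3. C2 bears the one carbon substituent of the molecule, a formyl group, and its other ring neighbour is C5. C3 carries one hydrogen and is bonded to C9. C9 and C5 are methylene carbons, each with two hydrogens and no further group; C9 is bonded to the ring oxygen O8, and C5 to the sulfur atom S7. S7 is the stereocentre of the drawn reactant: it is bonded to C5, to O8 and, by a double bond, to an oxygen outside the ring. The formyl group thus stands on a reacting atom, with its carbonyl joined directly to the ring double bond, and it is drawn alike on both sides of the reaction.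

Two bonds break, C5-S7 and C9-O8, and both lie in the ring, one on each side of the O8-S7 link. No bond forms between atoms that are unbonded in the reactant. Sulfur, O8 and the outer oxygen leave as one unit, the product `O=[S:7]=[O:8]`, so one molecule gives two. The four carbons C5, C2, C3 and C9 stay joined as an open chain, the diene `[CH2:9]=[CH:3][C:2](=[CH2:5])C=O`. Along that chain C5-C2 rises to a double bond, C2-C3 drops to a single bond and C3-C9 rises to a double bond. In the diene, C5 and C9 are the methylene ends and C2 and C3 the inner carbons, and the formyl group remains on C2. On the sulfur side O8-S7 rises to a double bond, and S7 then holds both oxygens by double bonds.

A bond's progress is the share made of its change in Wiberg bond order from end to end of the path; the energies, electronic, in the gas phase, at B3LYP-D3(BJ)/def2-SVP, count from the minimum at the reactant end of the path. This step's barrier is 25.2 kcal/mol and its reaction energy +14.3 kcal/mol. At the saddle point C5-S7 measures 2.33 Å (bond order 0.39) and C9-O8 measures 2.00 Å (bond order 0.37). The 276 steps of its class, computed alike, have a median of 55% for how far the two breaking bonds have come at the saddle point, and eight of ten lie between 53% and 57%; here it is 58% on the mean: this step lies at the upper edge of that span, within a point of its end. Of these steps the half with a reaction energy of +7.3 kcal/mol or under has its saddle points at a median of 54%, the other half at 56%: in this class the bonds have come less far at the saddle points of the less uphill steps; this step is of the more uphill half. Over 167 classes computed alike the classes' saddle points lie at a median of 26% in the most downhill third of the classes, by their median reaction energies (-107.9 kcal/mol to -35.0 kcal/mol), of 39% in the middle third and of 51% in the third at the uphill end (-7.8 kcal/mol to +38.4 kcal/mol); this step's class, at +7.3 kcal/mol, stands in the last third; for related steps textbooks know this direction, the more downhill the earlier the saddle point, as the Hammond postulate. Eight of ten or more of the steps of this step's class keep within 2 points of its median; allow for as much on a next step of the class; less far the less uphill that next step is. The path computed for this step runs through the exo saddle point, though the endo one is lower in energy.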